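Which bonds have to be made and broken in `C[C:4]#[N+:7][C-:5](C1CCC1)[CH:2]=[C:10](C)[CH3:9]>>C/[CH:4]=[N:7]/[C:5](C1CCC1)=[CH:2]\[C:10](C)=[CH2:9]`? As drawn, from left to right, this step is a [1,6] shift of hydrogen from a methyl group, cis to the dipole on the far carbon of the vinyl group, to the nitrile carbon of a C-vinyl nitrile ylide, giving a 2-azatriene. You make one new bond, H9-C4, and you break one, H9-C9.

How many atoms lie on the chain between those two carbons? Six, counting both ends: C9, C10, C2, C5, N7 and C4.

What are you looking at on the left? The reactant is an uncharged molecule that carries two formal charges: the plus on N7 and the minus on C5. N7 also holds a triple bond to the nitrile carbon C4, which carries a methyl group. C5 bears a cyclobutyl ring, a ring of four carbons. C10 bears a second methyl group beside C9, the methyl group that gives up H9.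

And on the right? The product is an uncharged molecule as well, and its drawing carries neither formal charge. C9-C10 rises to a double bond, which leaves C9 as a methylene end. C2-C5 rises to a double bond, and C10-C2 drops to a single bond. The triple bond at N7 is a double bond on this side. The product's three double bonds alternate with single bonds along the chain. C4 now carries the former H9 and its methyl group.

Throughout this class one molecule becomes another; a single level serves throughout, B3LYP-D3(BJ)/def2-SVP in the gas phase, for geometries and harmonic frequencies too; for both reaction energies the reactant side's energy is taken off the product side's: a difference between the reactant and the product, each at its lowest located minimum; each species counts as an ideal gas at 1 atm, 298.15 K; what is called the entropy term is minus the temperature times the change of entropy: plus where entropy is lost, minus where it is gained. The correction of this step is +2.6 kcal/mol: its reaction energy is -21.5 kcal/mol in electronic energy and -18.9 kcal/mol in free energy. The number of molecules stays the same, so translation and nearly all rotation carry over: the entropy term alone comes to +2.0 kcal/mol; the remaining +0.6 kcal/mol of the correction comes from zero-point energy and thermal enthalpy. Class aside, over 17,607 computed steps in which one molecule becomes another, none larger than 26 non-hydrogen atoms, +0.1 kcal/mol is the median correction, and from -1.6 kcal/mol to +3.1 kcal/mol lie four in five; where no class is known, the rule by the count of molecules adds nothing to the electronic reaction energy; keep a margin of 3.0 kcal/mol. Counting this class alone, 166 steps give a median correction of +2.2 kcal/mol, four in five between +1.3 kcal/mol and +3.2 kcal/mol; this step's own correction lies inside that range. The class's own rule puts the reaction energy in free energy of a further step of the class at its electronic reaction energy plus 2.2 kcal/mol, margin 1.0 kcal/mol, that range's farthest reach from its median, which covers at least four in five of the counted steps; the margins told here describe the correction's spread, not the reaction energy's accuracy. Here the rule by the count of molecules leaves -21.5 kcal/mol as it stands, and the calculation gives -18.9 kcal/mol: a gap of 2.6 kcal/mol, inside that rule's margin of 3.0 kcal/mol. With the class's median instead, -21.5 kcal/mol plus 2.2 kcal/mol makes -19.3 kcal/mol, 0.4 kcal/mol away from the computed -18.9 kcal/mol, inside the class's margin of 1.0 kcal/mol; of the two the class's rule lands nearer.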